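On seeing `CCC[CH2:6][OH:7].Brc1ccc([N:5]=[CH2:4])cc1>>CCC[CH:6]=[O:7].Brc1ccc([NH:5][CH3:4])cc1`, the forecaster thought of one cyclic movement that would carry both hydrogens across. As drawn, from left to right, this step is an uncatalysed transfer of two hydrogens from an alcohol to an imine. Partner A is `CCC[CH2:6][OH:7]`, which bears H6, C6, O7 and H7, and partner B is `[CH2:4]=[N:5]c1ccc(Br)cc1`, which bears C4 and N5. In partner A, C6 carries H6 and O7, and O7 carries H7. In partner B, C4 is doubly bonded to N5, and N5 carries a benzene ring with a bromine para to it. H6-C6 and O7-H7 break, H6-C4 and H7-N5 form, C6-O7 rises to a double bond and C4-N5 drops to a single bond.

The forecaster pictured H6 moving as a hydride from C6 to C4 and H7 moving as a proton from O7 to N5. It reasoned that the hydride motion would be the harder and the more advanced of the two, so H6 should stand roughly midway between C6 and C4. That picture should leave H6-C6 clearly stretched at the transition state. The forecaster expected the proton motion to lag because oxygen should hold its hydrogen tightly until carbonyl character appeared. O7-H7 should then be only moderately stretched. The forecaster reasoned that one pi bond would be traded for another, so the overall change should be close to thermoneutral. The transition state should then sit near the middle of the path. The forecaster judged that no metal or acid would be there to assist, so the barrier should be high. It reasoned that H6 would leave a saturated carbon, and that the positive charge developing on C6 would be stabilised only by the adjacent oxygen. The oxygen should be losing its proton in the same movement.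

The energies come next. Unless something else is named, an energy here is an electronic energy with zero-point energy at ωB97M-V/def2-TZVP on geometries from B3LYP-D3(BJ)/def2-SVP in the gas phase and a barrier is counted from the separated molecules. For the step as a whole the calculation has a reaction energy that comes to -13.1 kcal/mol between the separate, relaxed molecules of the two sides, in electronic energy with zero-point energy at ωB97M-V/def2-TZVP//B3LYP-D3(BJ)/def2-SVP in the gas phase. At this level the step is more exothermic than the nearly thermoneutral change that the forecaster expected. The saddle point can be taken apart into the distortion of each partner and the interaction between them: the 49.6 kcal/mol of electronic energy to distort partner A, the 7.2 kcal/mol of electronic energy to distort partner B and the electronic interaction energy of -42.3 kcal/mol between them add up to the barrier of 14.5 kcal/mol in electronic energy above the separated molecules at B3LYP-D3(BJ)/def2-SVP in the gas phase. Now the height of the barrier across the methods. With the saddle point and the minima on both sides kept as optimised at B3LYP-D3(BJ)/def2-SVP, the barrier in electronic energy with zero-point energy above the separated molecules in the gas phase comes to 12.1 kcal/mol at B3LYP-D3(BJ)/def2-SVP, 14.5 kcal/mol at B3LYP-D3(BJ)/6-31G(d), 14.8 kcal/mol at PBE0-D3(BJ)/def2-TZVP, 16.1 kcal/mol at ωB97X-D/def2-SVP and 23.1 kcal/mol at ωB97M-V/def2-TZVP. The blind forecast of 33.0 kcal/mol for the barrier in electronic energy with zero-point energy above the separated molecules at ωB97M-V/def2-TZVP//B3LYP-D3(BJ)/def2-SVP in the gas phase proved 9.9 kcal/mol too high.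

The geometry of that saddle point comes next, and the computed structure has a single imaginary frequency of 1372i cm-1. The path runs in one stage. Of the stretching of the four forming and breaking bonds in the imaginary mode, O7-H7 makes up 38%, and of the stretching of the four forming and breaking bonds in the imaginary mode, H7-N5 makes up 28%. The carbon-hydrogen bond that H6 leaves runs from H6-C6 at 1.11 Å at the reactant end of the path to H6-C6 at 1.28 Å at the transition state. The forecast of 1.35 Å for H6-C6 proved 0.07 Å too long, which counts as a hit. In the hydroxyl group, the stretch goes from O7-H7 at 0.98 Å at the reactant end of the path to O7-H7 at 1.28 Å at the transition state. The forecast of 1.15 Å for O7-H7 proved 0.13 Å too short. The two bonds in the making show H7-N5 at 1.20 Å and H6-C4 at 1.49 Å.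

How far each bond has come needs a measure of its own. Bond orders are Wiberg bond orders in the IAO basis and charges are IAO charges, at B3LYP-D3(BJ)/def2-SVP. On the transferring hydrogens, the bond order of H6-C6 at the transition state, 0.57, is larger than that of O7-H7, 0.36, and the bond order of H6-C4 at the transition state, 0.36, is smaller than that of H7-N5, 0.53. In the heavy-atom frame, the optimised structure has a bond order of 1.27 for C6-O7 at the transition state and a bond order of 1.40 for C4-N5. As progress, H6-C6 stands at 40% of its change in bond order, and H6-C4 stands at 38% of its change in bond order. For the hydroxyl hydrogen, O7-H7 stands at 56% of its change in bond order, and H7-N5 stands at 56% of its change in bond order. The forecast that the hydride would lead and the proton would lag does not hold: by this measure the proton is the more advanced. The four forming and breaking bonds have made 48% of their change in bond order on average, with a synchronicity of 0.88 at the transition state. The blind forecast that the transition state would be central holds: the saddle point is central.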